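`Br[C:8]([CH:9]=[CH2:2])=[CH2:1].C1CC1[CH:5]=[O:4]`

Both reactions start from the same diene, `[CH2:2]=[CH:9][C:8](=[CH2:1])Br`, whose bromine stands on C8, the atom joined to C1 and C9. The partner in each is an aldehyde with C5 as its carbonyl carbon and O4 as its oxygen: `[O:4]=[CH:5]C1CC1` in the cyclopropyl member and `COC(=O)[CH:5]=[O:4]` in the methoxycarbonyl member. Two bonds form, C1-C5 and C2-O4, and they close a ring of six atoms. C8-C9 rises to a double bond, while C1-C8, C9-C2 and C5-O4 each drop to a single bond. The one change is the group on C5, an atom that gains a bond. It is a three-membered carbon ring in one member and an ester group, joined through its carbonyl carbon, in the other.

From the structures one would expect the two groups to act on the carbonyl in opposite ways. The forecaster reasoned that the ester group would lower the empty orbital of the carbonyl and make C5 more electrophilic. The forecaster argued that the bent bonds of the cyclopropyl ring would donate into the carbonyl. C5 should then be less electrophilic in that member. The forecaster concluded that the methoxycarbonyl member would have the lower barrier. It guessed a definite size for the gap.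

Unless something else is named, an energy here is an electronic energy at ωB97M-V/def2-TZVP on geometries from B3LYP-D3(BJ)/def2-SVP in the gas phase, and a barrier is counted from the separated molecules. On the two barriers, the blind forecast that the methoxycarbonyl member would have the lower barrier holds: the barrier in electronic energy above the separated molecules at ωB97M-V/def2-TZVP//B3LYP-D3(BJ)/def2-SVP in the gas phase for the methoxycarbonyl member, 17.2 kcal/mol, is lower than that for the cyclopropyl member, 27.2 kcal/mol. The blind forecast of 8.0 kcal/mol for the gap by which the methoxycarbonyl member would lie below the other, both barriers taken in electronic energy above the separated molecules at ωB97M-V/def2-TZVP//B3LYP-D3(BJ)/def2-SVP in the gas phase, came out 2.0 kcal/mol too small, which counts as a hit. In the calculation, the barrier in electronic energy above the separated molecules at ωB97M-V/def2-TZVP//B3LYP-D3(BJ)/def2-SVP in the gas phase of the methoxycarbonyl member lies 10.0 kcal/mol below that of the cyclopropyl member.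

At the transition state the reacting atoms form a ring of six atoms, endo in both members and s-trans as well in the methoxycarbonyl member. The varied group stands on C5. The bond to ask about next is C1-C5, which forms at that atom, and then C2-O4, the other new bond. Bond orders are Wiberg bond orders in the IAO basis and charges are IAO charges, at B3LYP-D3(BJ)/def2-SVP. The two members are about the same in the share of its change in bond order that C1-C5 has made, the share of its change in bond order that C2-O4 has made, the charge on C1 and the charge on C2, all at the transition state.

There remain the two atoms of the aldehyde's carbonyl group. At C5 itself, the charge on C5 at the transition state of the cyclopropyl member, 0.18 e, is more positive than that at the transition state of the methoxycarbonyl member, 0.12 e. Its partner O4 carries -0.44 e on O4 at the transition state of the cyclopropyl member and -0.42 e on O4 at the transition state of the methoxycarbonyl member.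

Along the path, the transition state is central in both members. Where the step ends, the reaction energy in electronic energy between the separate, relaxed molecules of the two sides at ωB97M-V/def2-TZVP//B3LYP-D3(BJ)/def2-SVP in the gas phase for the cyclopropyl member, -25.8 kcal/mol, is higher than that for the methoxycarbonyl member, -33.3 kcal/mol. Finally, the barrier in electronic energy above the separated molecules at B3LYP-D3(BJ)/def2-SVP in the gas phase for the methoxycarbonyl member, 10.9 kcal/mol, is lower than that for the cyclopropyl member, 22.3 kcal/mol.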